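`CS[C:9](=[S:1])[O:2][CH2:4][CH2:3]CC#N>>CS[C:9]([SH:1])=[O:2].N#CC[CH:3]=[CH2:4]`

`CS[C:9](=[S:1])[O:2][CH2:4][CH2:3]c1c(F)c(F)c(F)c(F)c1F>>CS[C:9]([SH:1])=[O:2].Fc1c(F)c(F)c([CH:3]=[CH2:4])c(F)c1F`

One class holds both reactions shown: taken from left to right as drawn, either one is a Chugaev elimination.

Both members carry the same working end on the left-hand side: a methyl xanthate, with a methylthio group on C9, a thiocarbonyl sulfur S1 on C9, and O2 linking C9 to the methylene carbon C4. C4 is joined to C3, and C3 bears the hydrogen H3. That single molecule is the whole left-hand side of each reaction.

The right-hand side holds two molecules. One is the same small carbonyl compound in both members: C9 still bears the methylthio group, O2 is now its carbonyl oxygen, and S1 carries the former H3. The other is a terminal alkene made up of C3 and C4, with C4 as its methylene end.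

Reading across the two sides, one bond is new: H3-S1. Two are gone: H3-C3 and C4-O2. C3-C4 rises to a double bond, O2-C9 rises to a double bond, and C9-S1 drops to a single bond.

The one changed group is the one on C3: a cyanomethyl group in the cyanomethyl member, with a methylene carbon between C3 and the cyano group, and a pentafluorophenyl ring in the pentafluorophenyl member, joined to C3 through a ring carbon. On both sides of each reaction, the group sits directly on C3, an atom whose bonds change. On the right-hand side, C3 is an alkene carbon.

The four reaction energies are electronic energies, computed at B3LYP-D3(BJ)/def2-SVP; structures are not part of the comparison: reactants and products are the gas-phase ones in both media; reaction energies are ranked with their signs, the more negative being the lower, and not ranked at 1.0 kcal/mol or less apart; for both members the reaction energy is taken between the separate, relaxed molecules of the two sides, right-hand side less left-hand side.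

The reaction energies in the gas phase are 16.0 kcal/mol (the cyanomethyl member) and 14.4 kcal/mol (the pentafluorophenyl member); the difference comes to 1.6 kcal/mol, and the lower value belongs to the pentafluorophenyl member.

In a conductor-like polarizable continuum model of toluene the reaction energy of the cyanomethyl member is 15.6 kcal/mol and that of the pentafluorophenyl member 14.3 kcal/mol; the difference comes to 1.3 kcal/mol, and the lower value belongs to the pentafluorophenyl member.

The difference, the pentafluorophenyl member's reaction energy less the cyanomethyl member's, is itself a reaction energy: that of a formal exchange, the pentafluorophenyl member's reaction run forwards and the cyanomethyl member's run backwards.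

From the gas phase to the conductor-like model of toluene, -0.4 kcal/mol is the shift of the cyanomethyl member's reaction energy and -0.1 kcal/mol that of the pentafluorophenyl member's; the difference was -1.6 kcal/mol and becomes -1.3 kcal/mol: a change of 0.3 kcal/mol.

In this class, where 75 pairs of 92 reactions are counted, 0.2 kcal/mol is the median size of a difference's change, 0.6 kcal/mol that of a reaction energy's shift; in eight pairs out of ten the change is 0.5 kcal/mol or less; 61 pairs can be ranked in the gas phase, and in the conductor-like model of toluene the ranking is unchanged in 60, reversed in none and lost, as too close, in 1; this pair was itself counted.

Looking ahead to the next pair of this class, the difference in the conductor-like model of toluene can be put equal to the one in the gas phase, a rule that is off by 0.5 kcal/mol or less eight times out of ten; in 60 of the 61 ranked pairs the lower member stays the same; for a single reaction energy the median shift is 0.6 kcal/mol, two times the difference's 0.2 kcal/mol or more; the 0.5 kcal/mol reflects how the differences scatter, not how accurate the continuum model is.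

This pair: a change of 0.3 kcal/mol in the difference, within the 0.5 kcal/mol that covers eight pairs in ten; the ranking is the same both times: the pentafluorophenyl member lies lower in the gas phase and in the conductor-like model of toluene.

How often such an estimate holds was counted on some computed cases of the class; for further cases it may hold less often.

With the geometries unchanged, a better level, ωB97M-V/def2-TZVP, gives gas-phase reaction energies of +12.6 kcal/mol for the cyanomethyl member and +13.4 kcal/mol for the pentafluorophenyl member. By those values the two reaction energies are too close to rank. In toluene, by the same solvent shifts as above, they become +12.2 kcal/mol for the cyanomethyl member and +13.3 kcal/mol for the pentafluorophenyl member, so there the cyanomethyl member has the lower reaction energy, the reverse of the order found above.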